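I start with what sits on the reacting atoms. The diene is `Cl[c:5]1[cH:8][cH:6][cH:7]o1`, a five-membered ring with one oxygen. C5 bears the chlorine and is bonded to the ring oxygen. C7 is the other carbon next to that oxygen and carries a hydrogen. C8 and C6 lie between them. The partner is `O=C/[CH:1]=[CH:2]/c1ccco1`. Its C1 bears the aldehyde group, its C2 bears a furyl ring. Two bonds form: C5-C1 forms and C7-C2 forms. C8-C6 rises to a double bond. C5-C8 drops to a single bond, C6-C7 drops to a single bond, and C1-C2 drops to a single bond. The reacting atoms make a ring of six at the saddle point, which is exo and has the aldehyde carbonyl s-cis to the C1-C2 double bond. The product is `O=C[C@H]1[C@H](c2ccco2)[C@@H]2C=C[C@@]1(Cl)O2`, with the oxygen as a bridge.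

Now, how high is the climb? The forecaster reasoned that a furan gives up its ring stabilisation on the way to the bridged product, so the barrier should be high. It reasoned that the chlorine on C5 would weaken the match with the enal and push the barrier up further. The aldehyde was expected to help. The forecaster thought that the furyl ring on C2 would lose its conjugation with the alkene, at a cost expected both at the saddle point and in the adduct. For the reaction energy the forecaster expected a mild release, since the cost of opening the furan should offset what the new single bonds bring.

I fix my convention: energies are given in electronic energy at ωB97M-V/def2-TZVP//B3LYP-D3(BJ)/def2-SVP in the gas phase, unless something else is named, and a barrier is counted from the separated molecules. For this saddle point I get a barrier of 21.4 kcal/mol in electronic energy above the separated molecules at ωB97M-V/def2-TZVP//B3LYP-D3(BJ)/def2-SVP in the gas phase. On the climb, the blind forecast of 26.0 kcal/mol for the barrier in electronic energy above the separated molecules at ωB97M-V/def2-TZVP//B3LYP-D3(BJ)/def2-SVP in the gas phase was 4.6 kcal/mol too high. The adduct comes out with a reaction energy of -10.0 kcal/mol in electronic energy between the separate, relaxed molecules of the two sides at ωB97M-V/def2-TZVP//B3LYP-D3(BJ)/def2-SVP in the gas phase. The blind forecast of -9.0 kcal/mol for the reaction energy in electronic energy between the separate, relaxed molecules of the two sides at ωB97M-V/def2-TZVP//B3LYP-D3(BJ)/def2-SVP in the gas phase was 1.0 kcal/mol too high, which counts as a hit.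

Next I change the level and keep the geometries: with the saddle point and the minima on both sides kept as optimised at B3LYP-D3(BJ)/def2-SVP, the barrier in electronic energy above the separated molecules in the gas phase comes to 19.3 kcal/mol at B3LYP-D3(BJ)/def2-SVP, 19.5 kcal/mol at M06-2X/6-311+G(d,p), 15.3 kcal/mol at PBE0-D3(BJ)/def2-SVP, 22.3 kcal/mol at ωB97X-D/6-311+G(d,p) and 21.4 kcal/mol at ωB97M-V/def2-TZVP. I take the shifts one by one. Going from B3LYP-D3(BJ)/def2-SVP to M06-2X/6-311+G(d,p)//B3LYP-D3(BJ)/def2-SVP, in electronic energy in the gas phase, moves the barrier, counted from the separated molecules, by 0.2 kcal/mol, which counts as about the same. Going from B3LYP-D3(BJ)/def2-SVP to PBE0-D3(BJ)/def2-SVP//B3LYP-D3(BJ)/def2-SVP, in electronic energy in the gas phase, lowers the barrier, counted from the separated molecules, by 4.0 kcal/mol. Going from B3LYP-D3(BJ)/def2-SVP to ωB97X-D/6-311+G(d,p)//B3LYP-D3(BJ)/def2-SVP, in electronic energy in the gas phase, raises the barrier, counted from the separated molecules, by 3.0 kcal/mol.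

The medium is what remains. Going from the gas phase to the SMD (solvation model based on density) continuum model of toluene at B3LYP-D3(BJ)/def2-SVP, in electronic energy, moves the barrier, counted from the separated molecules, by 0.8 kcal/mol, which counts as about the same. With the other solvent, going from the gas phase to the SMD (solvation model based on density) continuum model of acetonitrile at B3LYP-D3(BJ)/def2-SVP, in electronic energy, moves the barrier, counted from the separated molecules, by 0.5 kcal/mol, which counts as about the same.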